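`CS[C:4]1=[CH:6][C@H:7]2[CH:3]=[CH:2][C@:1]1(C)[C:10](=O)[O:5]2`

A: The one position that varies is the group on C1, and five groups are tried there: methyl, trifluoromethyl, chloro, methoxy and fluoro. Take the methyl member as drawn: `CS[C:4]1=[CH:6][C@H:7]2[CH:3]=[CH:2][C@:1]1(C)[C:10](=O)[O:5]2>>CS[c:4]1[c:1](C)[cH:2][cH:3][cH:7][cH:6]1.O=[C:10]=[O:5]`.

B: What happens to that skeleton in every member?

A: Two bonds break, C1-C10 and C7-O5, and no bond is drawn as forming. The bridge made of C10 and O5 leaves as carbon dioxide. The all-carbon ring stays behind as a benzene ring. In the reactant that ring has two double bonds, C2-C3 and C4-C6, and C4 carries the sulfur.

B: Where does the varied group sit relative to the bonds that break?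

A: Directly on C1, which is one end of C1-C10. C7, the end of the other breaking bond, stands opposite C1 in the all-carbon ring. The sulfur is on C4, a neighbour of C1, in all five structures.

B: Can the members be sorted by what is drawn on C1?

A: By the atom bound to C1 they fall into three sets. Carbon stands there in the methyl and trifluoromethyl members, a halogen in the chloro and fluoro members, and oxygen in the methoxy member, `CO[C@]12C=C[C@H](C=C1SC)OC2=O`.

B: How high is the barrier, then, for the two members with carbon on C1?

A: Energies are given in electronic energy at ωB97M-V/def2-TZVP//B3LYP-D3(BJ)/def2-SVP in the gas phase, unless something else is named, and a barrier is counted from the reactant at its lowest located minimum. For that pair, the barrier in electronic energy above the reactant at its lowest located minimum at ωB97M-V/def2-TZVP//B3LYP-D3(BJ)/def2-SVP in the gas phase for the methyl member, 18.3 kcal/mol, and that for the trifluoromethyl member, 18.7 kcal/mol, are about the same.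

B: And with a halogen or oxygen on C1?

A: Setting chloro beside methoxy, the barrier in electronic energy above the reactant at its lowest located minimum at ωB97M-V/def2-TZVP//B3LYP-D3(BJ)/def2-SVP in the gas phase for the chloro member, 17.5 kcal/mol, is higher than that for the methoxy member, 16.4 kcal/mol. The fluoro ring has a 17.4 kcal/mol barrier in electronic energy above the reactant at its lowest located minimum at ωB97M-V/def2-TZVP//B3LYP-D3(BJ)/def2-SVP in the gas phase for the fluoro member. Over the five members the calculation finds a range of 2.3 kcal/mol between the lowest and the highest value of the barrier in electronic energy above the reactant at its lowest located minimum at ωB97M-V/def2-TZVP//B3LYP-D3(BJ)/def2-SVP in the gas phase in the series.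

B: Now one other quantity at a time. How long is the breaking carbon-oxygen bond at the saddle point?

A: Three of the optimised structures show C7-O5 measuring 1.93 Å at the transition state of the methyl member, C7-O5 measuring 1.93 Å at the transition state of the trifluoromethyl member and C7-O5 measuring 1.91 Å at the transition state of the chloro member. For the remaining two, the optimised structures have C7-O5 measuring 1.89 Å at the transition state of the methoxy member and C7-O5 measuring 1.93 Å at the transition state of the fluoro member.

B: Bond orders are Wiberg bond orders in the IAO basis, at B3LYP-D3(BJ)/def2-SVP. With that settled, how far has each breaking bond come in the methoxy member?

A: There, C1-C10 has covered 26% of the way to its product bond order at the transition state of the methoxy member, and C7-O5 has covered 47% of the way to its product bond order. C7-O5 is further along than C1-C10 at the transition state of the methoxy member. For the whole series, the transition state is early in all five members.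

B: And the methyl member we started from?

A: In that structure, C1-C10 has covered 26% of the way to its product bond order at the transition state of the methyl member, and C7-O5 has covered 50% of the way to its product bond order.

B: How evenly do the two breaking bonds change, member by member?

A: With carbon on C1, the calculation has a synchronicity of 0.69 at the transition state of the methyl member and a synchronicity of 0.69 at the transition state of the trifluoromethyl member. The two halogen members carry a synchronicity of 0.74 at the transition state of the chloro member and a synchronicity of 0.68 at the transition state of the fluoro member. With oxygen on C1, the value is a synchronicity of 0.72 at the transition state of the methoxy member.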